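This case starts from the drawn structures alone: `C[Se@@:3](=[O:1])[C:6](C)(C)[CH2:5]C#N>>C[Se:3][OH:1].C[C:6](C)=[CH:5]C#N`. On seeing them the forecaster thought of a single intramolecular event: O1 would reach over to H5 and take it as the bond from C6 to Se3 let go. As drawn, from left to right, this step is a selenoxide syn elimination. Se3 carries a methyl group, O1 and C6. C6 carries two methyl groups and is joined to C5, and C5 carries the cyano group and H5. As drawn, H5-O1 forms, while H5-C5 and C6-Se3 break. C5-C6 rises to a double bond, Se3-O1 drops to a single bond, and the two products are the selenium species bearing O1 and H5 and an alkene with the cyano group on C5.

The forecaster judged the C6-Se3 bond to be weak. It expected the two methyl groups to stabilize the alkene developing at C6. It also expected the cyano group to take up the negative charge building on C5 and to conjugate with the product alkene. The forecaster concluded that these effects should lower the barrier for this step. The forecaster reasoned that an acidic H5 would let the proton transfer go ahead of the carbon-selenium cleavage. It expected H5 to stand roughly midway between C5 and O1 and a little nearer to O1. The forecaster concluded that partial changes in all three bonds would make the transition state central.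

Attention now turns to the computed geometry, beginning with the bond that gives up the hydrogen. The optimised path goes from an H5-C5 distance of 1.11 Å at the reactant end of the path to an H5-C5 distance of 1.36 Å at the transition state. The forecast of 1.38 Å for H5-C5 proved 0.02 Å too long, which counts as a hit. The hold of oxygen on the same hydrogen ends at an H5-O1 distance of 0.97 Å at the product end of the path, and the saddle point has an H5-O1 distance of 1.26 Å at the transition state. The forecast of 1.28 Å for H5-O1 proved 0.02 Å too long, which counts as a hit. The carbon-selenium bond goes from a C6-Se3 distance of 2.06 Å at the reactant end of the path to a C6-Se3 distance of 2.35 Å at the transition state.

What height does this saddle point reach? Here the level is PBE0-D3(BJ)/def2-TZVP//B3LYP-D3(BJ)/def2-SVP in the gas phase, energies are told in electronic energy and a barrier is measured from the reactant at its lowest located minimum, save where something else is named. The calculation gives a barrier that comes to 14.8 kcal/mol in electronic energy above the reactant at its lowest located minimum at PBE0-D3(BJ)/def2-TZVP//B3LYP-D3(BJ)/def2-SVP in the gas phase. The blind forecast of 18.0 kcal/mol for the barrier in electronic energy above the reactant at its lowest located minimum at PBE0-D3(BJ)/def2-TZVP//B3LYP-D3(BJ)/def2-SVP in the gas phase proved 3.2 kcal/mol too high. Between the two sides of the step stands a reaction energy that comes to 1.6 kcal/mol in electronic energy between the separate, relaxed molecules of the two sides at PBE0-D3(BJ)/def2-TZVP//B3LYP-D3(BJ)/def2-SVP in the gas phase.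

How far has each bond come at the saddle point? Charges are IAO charges and bond orders are Wiberg bond orders in the IAO basis, at B3LYP-D3(BJ)/def2-SVP. The structure carries a bond order of 0.46 for H5-C5 at the transition state, a bond order of 0.42 for H5-O1 and a bond order of 0.54 for C6-Se3. The bond order of C6-Se3 at the transition state, 0.54, is larger than that of H5-C5, 0.46. The link between the two alkene carbons shows a bond order of 1.18 for C5-C6 at the transition state. Selenium goes from a charge of 1.04 e on Se3 at the reactant end of the path to a charge of 0.78 e on Se3 at the transition state. Oxygen goes from a charge of -0.87 e on O1 at the reactant end of the path to a charge of -0.72 e on O1 at the transition state. The path runs in one stage, and along the path H5-C5 and H5-O1 change together. H5-C5 has made 49% of its change in bond order at the transition state, and H5-O1 has made 48% of its change in bond order. C6-Se3 has made 31% of its change in bond order. The three forming and breaking bonds have made 42% of their change in bond order on average, with a synchronicity of 0.86 at the transition state. The blind forecast that the transition state would be central holds: the saddle point is central. This step's reaction energy is better taken from ωB97M-V/def2-TZVP, which on the same geometries gives -2.0 kcal/mol. In electronic energy the step is therefore downhill, not uphill.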